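On seeing `O=C[C:1]#[N+:9][S-:4].COC(=O)[C:3]#[C:5]C(F)(F)F>>COC(=O)[c:3]1[c:1](C=O)[n:9][s:4][c:5]1C(F)(F)F`, the forecaster thought of S4 and C1 as the two ends of a linear unit about to add across a triple bond.

As drawn, from left to right, this step is a 1,3-dipolar cycloaddition of a nitrile sulfide to an alkyne.

Partner A is `O=C[C:1]#[N+:9][S-:4]`, which bears C1, S4 and N9, and partner B is `COC(=O)[C:3]#[C:5]C(F)(F)F`, which bears C3 and C5. Partner A carries a formyl group on C1 and ends in sulfur. Partner B carries an ester group on C3 and a trifluoromethyl group on C5. Two bonds form, C1-C3 and S4-C5. The product is drawn as a five-membered ring with nitrogen and sulfur side by side, and the formyl, ester and trifluoromethyl groups all stay on its carbons.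

How high should the climb from the complex of the two partners be? The forecaster judged the alkyne strongly electron poor. It reasoned that the ester group and the trifluoromethyl group should make the alkyne a good partner for the sulfur end. The formyl group on C1 was thought to weaken the nucleophilic character of partner A somewhat. The forecaster reasoned that nitrile sulfides were reactive by nature and had a small frontier gap. It concluded that the barrier should be low even with the cost of organising the two partners counted in.

How long should the forming bonds be at the transition state? The forecaster pictured both of them as still well stretched. It argued that the S4-C5 distance should stay large in absolute terms because the finished sulfur-carbon bond would itself be long. It expected the C1-C3 distance to be comparable.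

Where on the path should the transition state lie? The forecaster reasoned that a low barrier and a strongly exothermic closure of the ring should place it early.

The calculation can now speak, and the height of the climb comes up for answer. Unless something else is named, an energy here is a free energy (harmonic, 1 atm) at ωB97M-V/def2-TZVP on geometries from B3LYP-D3(BJ)/def2-SVP in the gas phase, and a barrier is counted from the complex of the two partners. For this step the calculation gives a barrier of 11.2 kcal/mol in free energy (harmonic, 1 atm) above the complex of the two partners at ωB97M-V/def2-TZVP//B3LYP-D3(BJ)/def2-SVP in the gas phase. The blind forecast of 13.0 kcal/mol for the barrier in free energy (harmonic, 1 atm) above the complex of the two partners at ωB97M-V/def2-TZVP//B3LYP-D3(BJ)/def2-SVP in the gas phase was 1.8 kcal/mol too high, which counts as a hit.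

What lies beyond the saddle point? The path has a single stage. Closing the ring brings a reaction energy of -85.1 kcal/mol in free energy (harmonic, 1 atm) between the minima at the two ends of the path at ωB97M-V/def2-TZVP//B3LYP-D3(BJ)/def2-SVP in the gas phase.

Now the geometry of the saddle point, with the carbon-carbon contact taken on its own. The optimised structure has a C1-C3 distance of 2.42 Å at the transition state. The forecast of 2.45 Å for C1-C3 was 0.03 Å too long, which counts as a hit. Turning to the sulfur end, the geometry shows an S4-C5 distance of 2.70 Å. The forecast of 2.40 Å for S4-C5 was 0.30 Å too short. For scale, the path ends with a C1-C3 distance of 1.44 Å at the product end of the path and an S4-C5 distance of 1.73 Å.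

Which orbitals face each other across the space between the partners? In the calculation, partner A has the HOMO of partner A at -6.8 eV at B3LYP-D3(BJ)/def2-SVP and the LUMO of partner A at -3.1 eV at B3LYP-D3(BJ)/def2-SVP. Partner B has the HOMO of partner B at -8.4 eV at B3LYP-D3(BJ)/def2-SVP and the LUMO of partner B at -2.1 eV at B3LYP-D3(BJ)/def2-SVP. The gap from the HOMO of partner A to the LUMO of partner B at B3LYP-D3(BJ)/def2-SVP, 4.7 eV, is smaller than the gap from the HOMO of partner B to the LUMO of partner A at B3LYP-D3(BJ)/def2-SVP, 5.2 eV.

Where does the charge go on the way to the saddle point? By bond order is meant the Wiberg bond order in the IAO basis, by charge the IAO charge, at B3LYP-D3(BJ)/def2-SVP. Between the partners, partner A has given up 0.11 e of charge at the transition state, and partner B has taken up 0.11 e of charge at the transition state. On the atoms of the new sulfur-carbon bond, S4 has 0.04 e on S4 at the reactant end of the path and then 0.17 e on S4 at the transition state. C5 has -0.05 e on C5 at the reactant end of the path and then -0.09 e on C5 at the transition state.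

What does deforming the partners cost, and what comes back from their contact? The electronic distortion energy of partner A at B3LYP-D3(BJ)/def2-SVP in the gas phase, 9.0 kcal/mol, is larger than that of partner B, 7.7 kcal/mol. Set against that cost stands an electronic interaction energy of -17.6 kcal/mol between the two distorted partners at the transition state at B3LYP-D3(BJ)/def2-SVP in the gas phase.

How far have the bonds come at the saddle point? The forming bonds show a bond order of 0.18 for C1-C3 at the transition state and a bond order of 0.20 for S4-C5. The old multiple bonds of the partners show a bond order of 2.15 for C1-N9 and a bond order of 2.55 for C3-C5. C1-C3 has made 15% of its change in bond order, and S4-C5 has made 17% of its change in bond order. S4-C5 and C1-C3 are about equally far along at the transition state. The two forming bonds have made 16% of their change in bond order on average at the transition state. The blind forecast that the transition state would be early holds: the transition state is early.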